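On seeing the structures, the forecaster pictured a cyclic double transfer of hydrogen between two neutral molecules. The reaction is `C[CH2:6][OH:7].N=[C:4]=[NH:8]>>C[CH:6]=[O:7].[H]/N=[CH:4]/[NH2:8]`. Partner A is `C[CH2:6][OH:7]`, which bears H6, O7, C6 and H7, and partner B is `N=[C:4]=[NH:8]`, which bears C4 and N8. As drawn, two bonds to hydrogen are given up and two are made. C6-H6 breaks and C4-H6 forms, which carries H6 from carbon to carbon. O7-H7 breaks and N8-H7 forms, which carries H7 from oxygen to nitrogen. C6-O7 rises to a double bond, and N8-C4 drops to a single bond. The six atoms C6, H6, C4, N8, H7 and O7 close a ring in the transition state.

The forecaster reasoned that H6 would travel with hydride character and H7 as a proton. It reasoned that the two transfers would be coupled, so that electron density leaving the alcohol carbon should make the hydroxyl hydrogen easier to release. On the barrier, the forecaster argued that hydride-type transfer between neutral partners with no catalyst should demand much reorganization. It reasoned further that the cyclic arrangement would force unfavourable angles at the moving hydrogens, so that the climb should be a high one. On the position of the saddle point, the forecaster thought that a release of energy would pull the transition state toward the reactants. It held that the need to build the new bond at C4 while the old one at C6 is stretched would offset this pull, and it guessed a central transition state. For the lengths, the forecaster expected the breaking bond at C6 to be stretched beyond its normal value, and it expected the forming bond at C4 to be the longer of the two.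

Now the calculation, beginning with geometry. The ring of six atoms is found, and the calculation gives C4-H6 at 1.42 Å and N8-H7 at 1.25 Å and C6-H6 at 1.30 Å and O7-H7 at 1.21 Å at the transition state. For reference, the path starts with C6-H6 at 1.11 Å at the reactant end of the path and ends with C4-H6 at 1.11 Å at the product end of the path. The saddle point carries a single imaginary frequency of 1512i cm-1. Within that mode, O7-H7 makes up 36% of the stretching of the four forming and breaking bonds in the imaginary mode, and N8-H7 makes up 33% of the stretching of the four forming and breaking bonds in the imaginary mode.

How far has each bond come? A convention is needed at this point: the charges are IAO charges and the bond orders are of Wiberg's kind, in the IAO basis, at B3LYP-D3(BJ)/def2-SVP. For the carbon-to-carbon transfer, C6-H6 has made 43% of its change in bond order at the transition state, and C4-H6 has made 42% of its change in bond order. For the proton side, O7-H7 and N8-H7 are about equally far along at the transition state. Over the whole ring, the four forming and breaking bonds have made 47% of their change in bond order on average at the transition state. On the course of the path, along the path the bonds change in one stage. As to the flow of charge between the molecules, partner A has given up 0.09 e of charge at the transition state.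

The energies need their own convention: what follows is electronic energy at ωB97M-V/def2-TZVP on geometries from B3LYP-D3(BJ)/def2-SVP in the gas phase wherever nothing else is named, with each barrier counted from the complex of the two partners. The calculation gives a barrier of 42.4 kcal/mol in electronic energy above the complex of the two partners at ωB97M-V/def2-TZVP//B3LYP-D3(BJ)/def2-SVP in the gas phase. Between the ends of the path it gives a reaction energy of -9.1 kcal/mol in electronic energy between the minima at the two ends of the path at ωB97M-V/def2-TZVP//B3LYP-D3(BJ)/def2-SVP in the gas phase. What the reorganization costs each molecule is a question for the distortion analysis, where the 43.8 kcal/mol of electronic energy to distort partner A, the 23.9 kcal/mol of electronic energy to distort partner B and the electronic interaction energy of -41.2 kcal/mol between them add up to the barrier of 26.5 kcal/mol in electronic energy above the separated molecules at B3LYP-D3(BJ)/def2-SVP in the gas phase.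

The verdicts can be taken item by item. On the height of the climb, the blind forecast of 36.0 kcal/mol for the barrier in electronic energy above the complex of the two partners at ωB97M-V/def2-TZVP//B3LYP-D3(BJ)/def2-SVP in the gas phase came out 6.4 kcal/mol too low. On the place of the saddle point along the path, the blind forecast that the transition state would be central holds: the saddle point is central. On the new bond to H6, the blind forecast of 1.40 Å for C4-H6 at the transition state came out 0.02 Å too short, which counts as a hit. On the old bond to H6, the forecast of 1.31 Å for C6-H6 came out 0.01 Å too long, which counts as a hit.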